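Which molecules stand on the two sides of `O=[N+]([O-])[C@H]1C[C@H:4]2[C:1](=O)[O:6][C@@H:7]1[CH:3]=[CH:8]2>>O=[C:1]=[O:6].O=[N+]([O-])[C@H]1C[CH:4]=[CH:8][CH:3]=[CH:7]1`, and which bonds change between them? In the reactant `O=[C:1]1[O:6][C@@H:7]2[CH:3]=[CH:8][C@H:4]1C[C@@H]2[N+](=O)[O-]`, the bridgehead C4 carries the carbonyl carbon C1 and the bridgehead C7 carries the ring oxygen O6, with a methylene beside C4 and a nitro-bearing carbon beside C7. Three bridges of two atoms each join C4 and C7: the ester group C1-O6, the alkene carbons C8 and C3, and the saturated pair made up of the methylene and the nitro-bearing carbon. The step drawn here, read from left to right, is a retro-Diels-Alder loss of carbon dioxide from the bicyclic adduct of a 2-pyrone and an alkene. The product side holds two molecules. The first, `O=[C:1]=[O:6]`, is carbon dioxide, built from C1, O6 and the carbonyl oxygen of the ester group. The second, `O=[N+]([O-])[C@@H]1[CH:7]=[CH:3][CH:8]=[CH:4]C1`, is a nitro-substituted cyclohexadiene with a six-membered carbon ring. The bonds C4-C1 and C7-O6 break. Between atoms that were apart in the reactant, the product side has no bond. O6-C1 rises to a double bond, which gives carbon dioxide its second carbon-oxygen double bond. In the carbon ring, C4-C8 rises to a double bond, C3-C7 rises to a double bond, and C8-C3 drops to a single bond. C4 and C7 end as the outer carbons of the diene, C8 and C3 as its inner carbons. In this class one molecule becomes two; a single level serves throughout, B3LYP-D3(BJ)/def2-SVP in the gas phase, for geometries and harmonic frequencies too; each reaction energy is the difference between the separate, relaxed molecules of the two sides: what the product side has, less what the reactant side has. This step has an electronic reaction energy of -6.4 kcal/mol; with zero-point energy it stands at -10.1 kcal/mol: a correction of -3.7 kcal/mol. The correction is a change in zero-point energy, the energy that every vibration keeps even at absolute zero: one molecule ends as two, so some vibrations have turned into free motion, and the product side holds less zero-point energy. Leaving the class aside and counting all 8,144 computed steps in which one molecule becomes two, none larger than 24 non-hydrogen atoms, the median correction is -3.8 kcal/mol, four in five from -5.0 kcal/mol to -2.4 kcal/mol; a step of an unknown class can go by this: take 3.8 kcal/mol off its electronic reaction energy, give or take 1.4 kcal/mol. In this one class 384 steps are counted: median correction -3.6 kcal/mol, four fifths of them between -3.8 kcal/mol and -3.1 kcal/mol; this step's own correction lies inside that range. To estimate the reaction energy with zero-point energy of a further step of this class, take 3.6 kcal/mol off its electronic reaction energy and allow 0.5 kcal/mol, as far as that range reaches from the median; the two margins come from how far the corrections scatter; the error of the level itself is in neither. Worked on this step, the rule by the count of molecules gives -10.2 kcal/mol; computed: -10.1 kcal/mol; 0.1 kcal/mol apart, inside the count's margin of 1.4 kcal/mol. By the class's rule the estimate is -6.4 kcal/mol less 3.6 kcal/mol, or -10.0 kcal/mol: a gap of 0.1 kcal/mol to the computed -10.1 kcal/mol, inside that rule's margin of 0.5 kcal/mol; of the two rules neither lands nearer.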